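`C[Si](C)(C)[C@H:1]1[CH:6]=[CH:5][O:4]1>>C[Si](C)(C)/[CH:1]=[CH:6]/[CH:5]=[O:4]`

`COc1ccc([C@@H:1]2[CH:6]=[CH:5][O:4]2)cc1>>COc1ccc(/[CH:1]=[CH:6]/[CH:5]=[O:4])cc1`

One class holds both reactions shown: taken from left to right as drawn, either one is a four-electron ring opening of a 2H-oxete.

One group is changed between the two structures: the trimethylsilyl member has a trimethylsilyl group on the ring carbon C1, and the 4-methoxyphenyl member has a 4-methoxyphenyl group there. On the left of each reaction stands a four-membered ring with one oxygen and one carbon-carbon double bond in it. On the right stands an open chain with an aldehyde at one end and the changed group at the other. The bond changes are the same in both members. O4-C1 breaks, and with it the ring is gone. C6-C1 rises to a double bond. C5-C6 drops to a single bond; on the left it is the double bond of the ring. O4-C5 rises to a double bond, the carbonyl of the aldehyde.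

The changed group sits directly on C1, an atom whose bonds change, on both sides of each reaction. In the trimethylsilyl member, silicon is the atom bonded to C1. In the 4-methoxyphenyl member, a carbon of the benzene ring is bonded to C1, and the methoxy group stands further off, on the para carbon of that ring.

The four numbers rest on the structures optimised at B3LYP-D3(BJ)/def2-SVP, on which the harmonic frequencies are computed at the same level; one definition serves both members: right-hand side less left-hand side, taken between the reactant and the product, each at its lowest located minimum; the four reaction energies are computed at B3LYP-D3(BJ)/def2-SVP for the gas phase; lower means more negative or less positive, and a lower member is named only where the two differ by more than 1.0 kcal/mol; each free energy is that of ideal gases at 1 atm and 298.15 K.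

The trimethylsilyl member has a reaction energy of -30.5 kcal/mol in electronic energy, the 4-methoxyphenyl member one of -35.3 kcal/mol: a difference of 4.8 kcal/mol, and the 4-methoxyphenyl member lies lower.

In free energy, -31.7 kcal/mol is computed as the reaction energy of the trimethylsilyl member, -35.9 kcal/mol as that of the 4-methoxyphenyl member; the difference comes to 4.2 kcal/mol, and the lower value belongs to the 4-methoxyphenyl member.

Run the 4-methoxyphenyl member's reaction forwards and the trimethylsilyl member's backwards, on paper: the energy of that exchange is the 4-methoxyphenyl member's reaction energy less the trimethylsilyl member's.

From electronic energy to free energy, -1.2 kcal/mol is the shift of the trimethylsilyl member's reaction energy and -0.6 kcal/mol that of the 4-methoxyphenyl member's; that takes the difference from -4.8 kcal/mol to -4.2 kcal/mol: a change of 0.6 kcal/mol.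

From 264 reactions of this class 368 pairs were formed and counted: the median sizes are 1.4 kcal/mol for the shift of a reaction energy and 0.4 kcal/mol for the change of a difference; in eight pairs out of ten the change stays at 0.7 kcal/mol or less; of 303 pairs with a lower member in electronic energy, that member is still the lower in free energy in 290, the other one in none, and the call is too close in 13; this pair is part of that count.

In the case of one more pair from this class, the difference in electronic energy serves as the estimate in free energy, to within 0.7 kcal/mol eight times out of ten; the lower member stays the lower in 290 of 303 pairs that can be ranked; for a single reaction energy the median shift is 1.4 kcal/mol, two times the difference's 0.4 kcal/mol or more; the 0.7 kcal/mol reflects how the differences scatter, not how accurate the harmonic treatment is.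

The rule, applied to this pair, misses by 0.6 kcal/mol, within the 0.7 kcal/mol allowed; and the 4-methoxyphenyl member keeps the lower reaction energy from electronic energy to free energy.

How often such an estimate holds was counted on some computed cases of the class; for further cases it may hold less often.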